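In `C/[N:7]=[N+:2](\C)[N-:5]c1ccccc1Cl` a methyl group sits on N7 and another on the central N2, which bears the formal positive charge. N5, with the formal negative charge, carries a phenyl ring that has chlorine on the carbon next to the point of attachment. In `Cl[C:6]#[CH:3]` chlorine sits on C6 and hydrogen on C3.

The step as drawn is `C/[N:7]=[N+:2](\C)[N-:5]c1ccccc1Cl.Cl[C:6]#[CH:3]>>C[N:7]1[N:2](C)[N:5](c2ccccc2Cl)[CH:3]=[C:6]1Cl`. As drawn, from left to right, this step is a 1,3-dipolar cycloaddition of an azimine to an alkyne.

Which bonds change? Two bonds form, N7-C6 and N5-C3. The chlorine-bearing carbon thus joins the methyl-bearing end of the nitrogen chain, and the hydrogen-bearing carbon joins the nitrogen with the aromatic ring. N7-N2 drops to a single bond, and C6-C3 is drawn triple on the left and double on the right. The product holds a ring of five atoms: N7, N2, N5, C3 and C6.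

Where do the structures come from? At the saddle point the reacting atoms form a ring of five atoms. This structure and the minima on both sides were optimised at B3LYP-D3(BJ)/def2-SVP, and every other level here is a single point on those geometries.

How high is the barrier at the level of the geometries? The level is B3LYP-D3(BJ)/def2-SVP in the gas phase and the energies are given in electronic energy, unless something else is named; a barrier is counted from the separated molecules. On these structures the step has a barrier in electronic energy above the separated molecules at B3LYP-D3(BJ)/def2-SVP in the gas phase that comes to 17.9 kcal/mol.

What do the single points give for this saddle point? The first assigns the step a barrier in electronic energy above the separated molecules at ωB97M-V/def2-TZVP//B3LYP-D3(BJ)/def2-SVP in the gas phase that comes to 21.6 kcal/mol. The second assigns it a barrier in electronic energy above the separated molecules at ωB97X-D/6-311+G(d,p)//B3LYP-D3(BJ)/def2-SVP in the gas phase that comes to 22.6 kcal/mol.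

What is the energy of the whole step, from the separate molecules to `CN1C(Cl)=CN(c2ccccc2Cl)N1C`? The level of the geometries yields a -61.5 kcal/mol reaction energy in electronic energy between the separate, relaxed molecules of the two sides at B3LYP-D3(BJ)/def2-SVP in the gas phase. The first single point yields a -62.9 kcal/mol reaction energy in electronic energy between the separate, relaxed molecules of the two sides at ωB97M-V/def2-TZVP//B3LYP-D3(BJ)/def2-SVP in the gas phase. The second yields a -62.9 kcal/mol reaction energy in electronic energy between the separate, relaxed molecules of the two sides at ωB97X-D/6-311+G(d,p)//B3LYP-D3(BJ)/def2-SVP in the gas phase.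

What, then, is the shift in the barrier at each single point? Taking them in the order used above, set against B3LYP-D3(BJ)/def2-SVP, ωB97M-V/def2-TZVP//B3LYP-D3(BJ)/def2-SVP raises the barrier, counted from the separated molecules, by 3.7 kcal/mol, both in electronic energy in the gas phase. For the second single point, set against B3LYP-D3(BJ)/def2-SVP, ωB97X-D/6-311+G(d,p)//B3LYP-D3(BJ)/def2-SVP raises the barrier, counted from the separated molecules, by 4.7 kcal/mol, both in electronic energy in the gas phase.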